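What happens in `CN(C)C(=O)[C:8]1=[CH:1][CH:10]=[CH:3][CH2:13][CH2:11]1.[CH2:12]=[CH2:4]>>CN(C)C(=O)[c:8]1[cH:1][cH:10][cH:3][cH:13][cH:11]1.[CH3:12][CH3:4]`, which bonds change, and how high is the barrier?

The bonds to make are H13-C12 and H11-C4, and the bonds to break are H13-C13 and C11-H11. As drawn, from left to right, this step is a transfer of two hydrogens from a dihydroarene to an alkene, drawn as one step.

Take the dihydroarene. It is a ring of six carbons, running C8, C1, C10, C3, C13, C11 and back to C8. It holds two double bonds, C8-C1 and C10-C3, joined through the single bond C1-C10. C13 and C11 are two methylene carbons bonded to each other. C8 bears the dimethylamide group, attached through its carbonyl carbon, and no hydrogen. C1, C10 and C3 bear one hydrogen each. C13 bears H13 and a second hydrogen, and C11 bears H11 and a second hydrogen. C11 is the ring neighbour of C8, and C13 is the ring neighbour of C3.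

The alkene is ethene: C12 and C4 are joined by a double bond, and each bears two hydrogens and no other group.

H13 is bonded to C13 on the left of the arrow and to C12 on the right. H11 is bonded to C11 on the left and to C4 on the right. C12-C4 drops to a single bond, which makes the second product ethane, with three hydrogens on each of C12 and C4. In the ring, C13-C11, C13-C3, C11-C8 and C1-C10 gain double-bond character. C8-C1 and C10-C3, double in the dihydroarene, are bonds of a benzene ring in the product, where C13 and C11 bear one hydrogen each and C8 bears the dimethylamide group.

Both barriers are electronic energies in the gas phase, counted from the separated molecules, on geometries from B3LYP-D3(BJ)/def2-SVP. +11.5 kcal/mol: by so much this step's barrier moves from B3LYP-D3(BJ)/def2-SVP, 21.4 kcal/mol, to ωB97M-V/def2-TZVP, 32.9 kcal/mol. Over 32 steps of the class, computed alike, that change has a median of +11.4 kcal/mol; its middle eight tenths run from +10.8 kcal/mol to +11.9 kcal/mol: this step lies inside that span. In eight of ten or more of these steps the class's median, added to the barrier at B3LYP-D3(BJ)/def2-SVP, gave the barrier at ωB97M-V/def2-TZVP to within 0.6 kcal/mol: on a next step of the class computed alike allow for that much. On this step itself 21.4 kcal/mol with the median added gives 32.8 kcal/mol, 0.1 kcal/mol from the 32.9 kcal/mol at ωB97M-V/def2-TZVP: within that allowance; taken as it is, the barrier at B3LYP-D3(BJ)/def2-SVP misses that at ωB97M-V/def2-TZVP by 11.5 kcal/mol; this step is itself among the 32 steps counted.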